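Notes to self on one step, same saddle point at several levels: `O=[N+]([O-])[c:3]1nc[cH:2][n:8][n:1]1.CC(C)(C)C[C:4]#[CH:9]>>CC(C)(C)C[c:4]1[cH:2]cn[c:3]([N+](=O)[O-])[cH:9]1.[N:8]#[N:1]`. Start with what sits where. The left partner is a six-membered ring with three nitrogens. C3 carries the nitro group and is bonded to N1 and to the third ring nitrogen, the unlabelled one. C2 carries a hydrogen and is bonded to N8, and N8 is bonded to N1, so the two nitrogens that leave are neighbours in the ring. The alkyne has a hydrogen on C9, while C4 carries a methylene group that leads on to a tert-butyl group. Reading the two sides against each other: C3-C9 and C2-C4 form, C3-N1 and N8-C2 break, and N1 and N8 depart as dinitrogen. In the new ring C9 stands between C3 and C4, and the nitro group stays on C3.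

The saddle point and the minima on both sides were optimised at B3LYP-D3(BJ)/def2-SVP in gas phase, and each other level below is a single point on those geometries. As drawn, from left to right, this step is a Diels-Alder reaction of a triazine or pyridazine with an alkyne in which dinitrogen leaves in the same kinetic step. From the saddle point the path followed at this level leads down to the aromatic ring and dinitrogen and passes the bicyclic adduct's geometry without stopping at a minimum.

Now the open questions. How high is this saddle point at each level, and how much energy do the two sides differ by? How far does each level's barrier lie from the one at the geometry's own level? Energies are given in electronic energy at B3LYP-D3(BJ)/def2-SVP in the gas phase and a barrier is counted from the separated molecules, unless something else is named. The reference case comes to a barrier of 15.6 kcal/mol above the separated molecules, in electronic energy at B3LYP-D3(BJ)/def2-SVP in the gas phase. Between the two sides of the equation stands a reaction energy of -106.8 kcal/mol between the separate, relaxed molecules of the two sides, in electronic energy at B3LYP-D3(BJ)/def2-SVP in the gas phase.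

What about B3LYP/6-31G(d)? This single point puts the saddle point at a barrier of 23.2 kcal/mol above the separated molecules, in electronic energy at B3LYP/6-31G(d)//B3LYP-D3(BJ)/def2-SVP in the gas phase. For the two sides it gives a reaction energy of -103.1 kcal/mol between the separate, relaxed molecules of the two sides, in electronic energy at B3LYP/6-31G(d)//B3LYP-D3(BJ)/def2-SVP in the gas phase. With B3LYP-D3(BJ)/def2-SVP as the reference, B3LYP/6-31G(d)//B3LYP-D3(BJ)/def2-SVP gives a barrier, counted from the separated molecules, that is 7.6 kcal/mol higher, in electronic energy in the gas phase.

Keep the basis set and turn to B3LYP-D3(BJ)/6-31G(d). Here the step costs a barrier of 14.1 kcal/mol above the separated molecules, in electronic energy at B3LYP-D3(BJ)/6-31G(d)//B3LYP-D3(BJ)/def2-SVP in the gas phase. The two sides are separated by a reaction energy of -107.6 kcal/mol between the separate, relaxed molecules of the two sides, in electronic energy at B3LYP-D3(BJ)/6-31G(d)//B3LYP-D3(BJ)/def2-SVP in the gas phase. With B3LYP-D3(BJ)/def2-SVP as the reference, B3LYP-D3(BJ)/6-31G(d)//B3LYP-D3(BJ)/def2-SVP gives a barrier, counted from the separated molecules, that is 1.5 kcal/mol lower, in electronic energy in the gas phase.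

Then a different functional and a different basis set, ωB97X-D/def2-TZVP. The same saddle point now stands at a barrier of 22.7 kcal/mol above the separated molecules, in electronic energy at ωB97X-D/def2-TZVP//B3LYP-D3(BJ)/def2-SVP in the gas phase. The two sides come out with a reaction energy of -107.9 kcal/mol between the separate, relaxed molecules of the two sides, in electronic energy at ωB97X-D/def2-TZVP//B3LYP-D3(BJ)/def2-SVP in the gas phase. With B3LYP-D3(BJ)/def2-SVP as the reference, ωB97X-D/def2-TZVP//B3LYP-D3(BJ)/def2-SVP gives a barrier, counted from the separated molecules, that is 7.1 kcal/mol higher, in electronic energy in the gas phase.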